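In the reaction `Clc1ccc([C:7](=[CH2:11])/[CH:8]=[CH:1]\[CH:2]=[CH:9]/[CH3:6])cc1>>Clc1ccc(/[C:7]([CH3:11])=[CH:8]/[CH:1]=[CH:2]\[CH:9]=[CH2:6])cc1`, a para-chlorophenyl group sits on C7, directly beside the methylene carbon C11, and a methyl group, C6, sits on C9 at the opposite end of the chain. As drawn, from left to right, this step is a [1,7]-sigmatropic hydrogen shift. The reactant is an open-chain triene: the carbons run C11, C7, C8, C1, C2, C9, C6, seven in all with the methyl carbon. Double bonds C7-C11, C1-C8 and C2-C9 alternate with the single bonds C7-C8 and C1-C2. Both inner double bonds are drawn cis: C7 and C2 stand on one side of C1-C8, and C1 and C6 stand on one side of C2-C9. C6 bears three hydrogens, one of them H6, and C11 bears two. C7 bears no hydrogen; its third substituent is the aryl ring. C8, C1, C2 and C9 bear one hydrogen each. The aryl ring and its chlorine carry none of the bonds that change as drawn. In the step, H6-C6 breaks and H6-C11 forms. C6-C9, C1-C2 and C7-C8 each rise to a double bond, while C2-C9, C1-C8 and C7-C11 each drop to a single bond. The product is again an open-chain triene, now with a methylene end at C6 and a methyl group, C11, on C7. Its new C1-C2 double bond is drawn cis, with C8 and C9 on one side, and across its new C7-C8 double bond, C11 and C1 stand on one side. Gas phase, electronic energies, barriers from the reactant at its lowest located minimum; the geometries come from B3LYP-D3(BJ)/def2-SVP. This step's barrier reads 18.7 kcal/mol at B3LYP-D3(BJ)/def2-SVP and 20.9 kcal/mol at B3LYP-D3(BJ)/def2-TZVP, a move by +2.2 kcal/mol. Its class, 210 steps computed alike, has a median of +2.2 kcal/mol for that change, with eight of ten from +1.7 kcal/mol to +2.8 kcal/mol: this step lies inside that span. What to allow for on a next step of this class computed alike: 0.6 kcal/mol around the barrier at B3LYP-D3(BJ)/def2-SVP with the class's median added, as in eight of ten or more of these steps. For this step too the sum came within the allowance: 20.9 kcal/mol, 0.0 kcal/mol from its barrier at B3LYP-D3(BJ)/def2-TZVP; with nothing added the two barriers lie 2.2 kcal/mol apart; this step is one of the 210 steps counted.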